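A: Start at the reactant end, with every bond still as drawn. The molecule is `CC(=O)C(C)(C)CO`, with labels `C[C:3](=O)[C:2](C)(CO)[CH3:6]`. C2 is the quaternary carbon. It carries the acetyl carbon C3, a methyl group, the hydroxymethyl group and the methyl carbon C6, and H6 is one of the hydrogens on C6.

B: And the products?

A: Two molecules, `C[CH:3]=O` and `[CH2:6]=[C:2](C)CO`. H6 ends up on the carbonyl carbon C3, and C2 keeps C6, the other methyl group and the hydroxymethyl group.

B: Then let me list the changes. C3-H6 forms. C6-H6 breaks. C2-C3 breaks. C2-C6 rises to a double bond.

A: Yes, and the reacting atoms C2, C3, H6 and C6 close a ring of four atoms at the transition state.

B: What is open, then? How high is the barrier? Where on the path does the transition state lie? Do the bonds change in one go or in separate stages? And at the top, how does C2-C3 stand against the two bonds to H6?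

A: Two conventions are needed for that. For everything on bonding, by bond order is meant the Wiberg bond order in the IAO basis. For everything on energy, energies are given in electronic energy at B3LYP-D3(BJ)/def2-SVP in the gas phase, unless something else is named, and a barrier is counted from the minimum at the reactant end of the path.

B: Take a point in the opening part of the stretch. I want to see where H6 stands between C6 and C3 there, and what the link from C2 to the acetyl carbon looks like.

A: In the calculation, 25% into the stretch of the path in which the bonds change, the electronic energy at B3LYP-D3(BJ)/def2-SVP in the gas phase stands at 56.7 kcal/mol above the minimum at the reactant end of the path; C3-H6 is 1.60 Å long (bond order 0.13), C6-H6 is 1.16 Å long (0.79), C2-C3 is 1.75 Å long (0.79).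

B: Now the stages.

A: The computed path settles that: along the path the bonds change in one stage.

B: Next the position of the top.

A: On that, the transition state lies at 47% of the stretch of the path in which the bonds change. By the bonds themselves, judged by how far the bond changes have come, the transition state is central.

B: Then give me a point close by that place. The things to look at are again the two distances from H6 and the length of C2-C3.

A: There, 49% into the stretch of the path in which the bonds change, the electronic energy at B3LYP-D3(BJ)/def2-SVP in the gas phase stands at 82.7 kcal/mol above the minimum at the reactant end of the path; C3-H6 is 1.25 Å long (bond order 0.60), C6-H6 is 1.59 Å long (0.24), C2-C3 is 1.87 Å long (0.51).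

B: That leaves the comparison of the carbon-carbon cleavage with the hydrogen transfer at the saddle point.

A: Two statements can be made. For the new bond to hydrogen, at the transition state, C2-C3 is less advanced than C3-H6. For the old one, C6-H6 is further along than C2-C3 at the transition state.

B: And the height of the whole climb, from the geometry's own method?

A: The optimised saddle point corresponds to a barrier of 83.0 kcal/mol in electronic energy above the minimum at the reactant end of the path at B3LYP-D3(BJ)/def2-SVP in the gas phase.

B: Is there a second energy on the same geometries?

A: Yes, the single-point evaluation yields a barrier of 85.5 kcal/mol in electronic energy above the minimum at the reactant end of the path at ωB97M-V/def2-TZVP//B3LYP-D3(BJ)/def2-SVP in the gas phase.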